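Bonds to make and break, with the reacting atoms labelled: `C[C:7](=[O:6])[CH-:2][N+:5]#[C:1]C1CCC1>>C[c:7]1[o:6][c:1](C2CCC2)[n:5][cH:2]1`. The step drawn here, read from left to right, is a ring closure of a C-acyl nitrile ylide to an oxazole.

C1-O6 is the new bond on the product side, and no bond is gone as drawn. The reactant is an open chain with no ring along its reacting atoms; its one ring is the cyclobutyl group. Read along the chain, the row O6, C7, C2, N5, C1 has O6 at one end and C1 at the other. C7 carries a methyl group and a double bond to O6, and this acetyl group is joined through C7 to C2. C2 has one hydrogen and a formal negative charge. N5 has a formal positive charge and a triple bond to C1, and C1 bears the cyclobutyl group. The two charges cancel, and the reactant is neutral overall. The product is an oxazole, a neutral five-membered ring. In it, C1 stands between O6 and N5. The methyl group stands on C7, the cyclobutyl group on C1, and the one ring hydrogen on C2. In the drawing of the product, C7-O6 drops to a single bond. C2-C7 rises to a double bond. C1-N5 drops to a double bond. Both formal charges are gone on the product side.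

A reaction energy is the difference between the reactant and the product, each at its lowest located minimum; the two levels differ in how the energy is computed, not in the structures: the geometries are those of B3LYP-D3(BJ)/def2-SVP; the energies are electronic, in the gas phase. The reaction energy of this step is -39.3 kcal/mol at B3LYP-D3(BJ)/def2-SVP, -47.4 kcal/mol at ωB97M-V/def2-TZVP: the reaction energy shifts by -8.1 kcal/mol. Among the 54 steps counted for this class, shifts run from -8.7 kcal/mol to -6.6 kcal/mol in eight cases of ten, with a median of -7.9 kcal/mol; among those counted, this step lies inside that span. For a further step in this class, the reaction energy at ωB97M-V/def2-TZVP is estimated as the one at B3LYP-D3(BJ)/def2-SVP less 7.9 kcal/mol; 1.3 kcal/mol is the margin, that span's farthest reach from its median; that margin is on the change of level alone. On this step: -39.3 kcal/mol less 7.9 kcal/mol gives -47.2 kcal/mol; the calculation at ωB97M-V/def2-TZVP has -47.4 kcal/mol, a gap of 0.2 kcal/mol, inside the margin; taken over unchanged, the value at B3LYP-D3(BJ)/def2-SVP would lie 8.1 kcal/mol from the one at ωB97M-V/def2-TZVP.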